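Which bonds change in the rearrangement `O[C@H:8]([C:2]#[CH:7])[CH:3]=[O:6]>>O[c:8]1[cH:2][cH:7][o:6][cH:3]1`, in what sequence, and how high is the barrier?

In the drawn reactant, C8 carries a hydroxyl group and one hydrogen, H8, and it is bonded to two further carbons. One of them is the alkyne carbon C2, which is triply bonded to the terminal carbon C7. The other is the aldehyde carbon C3, which is doubly bonded to O6. C3 and C7 each bear a hydrogen of their own, and both keep it in the drawn product. That product has a ring of five atoms: C8, C2, C7, O6 and C3. O6 is bonded there to both C3 and C7, so the two arms that start at C8 are tied into one ring. C8 keeps its hydroxyl group, and the former H8 now stands on C2.

Setting the two sides against each other gives the list of changes. Two bonds form, C2-H8 and O6-C7, and one bond breaks, C8-H8. Of the remaining bonds, C3-O6 drops to a single bond, C2-C7 drops to a double bond, and C8-C3 rises to a double bond in the drawn ring.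

What should happen can be reasoned from these structures before any energy is known. The forecaster reasoned that a hydrogen shift from a saturated carbon onto an alkyne carbon would be a poor process. It expected H8 to have to bridge a carbon-carbon bond while the alkyne was still nearly linear. The oxygen would also have to bend toward C7 against the resistance of the triple bond. The forecaster judged that the hydroxyl group on C8 would help only a little, and that nothing would lower the cost of the hydrogen bridge much. It concluded that the hydrogen shift would dominate the barrier. Within that shift, C8-H8 should lengthen first, and C2-H8 should form only as the hydrogen passed the midpoint. The transition state should therefore stand around the hydrogen transfer, central between reactant and product. The forecaster assumed that the ring closure would be easy once C2 had taken up the hydrogen. O6-C7 should then close on the far side of the transition state, and that would give a path in two stages through a single transition state.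

Now to the calculation. The level is B3LYP-D3(BJ)/def2-SVP in the gas phase and the energies are given in electronic energy, unless something else is named; a barrier is counted from the minimum at the reactant end of the path. Throughout, the bond orders are of Wiberg's kind, in the IAO basis.

Three pairs of atoms are the ones to watch: H8 with C8, H8 with C2, and O6 with C7. Where do they stand near the reactant end of the path? At 5% of the stretch of the path in which the bonds change the electronic energy at B3LYP-D3(BJ)/def2-SVP in the gas phase is 29.8 kcal/mol above the minimum at the reactant end of the path, with C2-H8 at 2.09 Å (bond order 0.00), O6-C7 at 2.05 Å (0.19), C8-H8 at 1.12 Å (0.87).

The next thing to locate is the highest point between the two ends. Where does the transition state lie? The transition state lies at 74% of the stretch of the path in which the bonds change. How high does it stand? The calculation finds a barrier of 47.0 kcal/mol in electronic energy above the minimum at the reactant end of the path at B3LYP-D3(BJ)/def2-SVP in the gas phase. The same saddle point carries a barrier of 48.4 kcal/mol in electronic energy above the minimum at the reactant end of the path at ωB97M-V/def2-TZVP//B3LYP-D3(BJ)/def2-SVP in the gas phase. For the height of the climb, the blind forecast of 45.0 kcal/mol for the barrier in electronic energy above the minimum at the reactant end of the path at B3LYP-D3(BJ)/def2-SVP in the gas phase lies 2.0 kcal/mol under the calculated value and counts as a hit.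

At the saddle point the ring closure can be set against the two bonds of the hydrogen transfer. At the transition state, O6-C7 is further along than C8-H8, and at the transition state, C2-H8 is less advanced than O6-C7. As to its place between the two ends of the path, the blind forecast that the transition state would be central holds: judged by how far the bond changes have come, the transition state is central.

Do the bonds change together or one after the other? The new ring bond gives the mark to read the others against. O6-C7 is half changed at 35% of the stretch of the path in which the bonds change. For H8, C8-H8 is half changed at 82% of that stretch, and C2-H8 is half changed at 86% of that stretch. Along the path O6-C7 changes before C8-H8, and along the path C2-H8 lags behind O6-C7. The blind forecast that O6-C7 would close after the hydrogen shift, on the far side of the transition state, does not hold. Inside the hydrogen transfer, the blind forecast that C8-H8 would change before C2-H8 along the path stays open: the calculation does not settle it. The forecast that the path would run in two stages holds: the path runs in two stages through a single transition state, with no minimum between them.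

What remains to look at is where the same atoms stand at the close of the stretch. At 100% of the stretch of the path in which the bonds change the electronic energy at B3LYP-D3(BJ)/def2-SVP in the gas phase is 21.0 kcal/mol above the minimum at the reactant end of the path, with C2-H8 at 1.16 Å (bond order 0.81), O6-C7 at 1.34 Å (1.23), C8-H8 at 1.67 Å (0.08). The point at 100% of that stretch is not the path's end: its energy stands 63.1 kcal/mol above the minimum at the product end of the path. The whole step has a reaction energy in electronic energy between the minima at the two ends of the path at B3LYP-D3(BJ)/def2-SVP in the gas phase that comes to -42.1 kcal/mol.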